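The reactant `COC(OC)[C:4]1=[CH:6][CH2:7]N(C)[CH2:9]1` is a five-membered ring whose nitrogen bears a methyl group. That nitrogen is bonded to C7 and C9, two saturated ring carbons that carry the named hydrogens H7 and H9 respectively. C4 is bonded to C9, forms the ring double bond with C6, and carries a carbon with two methoxy groups.

Drawn as a whole, the step is `COC(OC)[C:4]1=[CH:6][CH2:7]N(C)[CH2:9]1>>COC(OC)[c:4]1[cH:6][cH:7]n(C)[cH:9]1.[H][H]`.

As drawn, from left to right, this step is a loss of dihydrogen from a five-membered ring (a 1,4-elimination across the ring).

The H7-H9 bond forms, while C7-H7 and C9-H9 break. C7-C6 rises to a double bond, C4-C9 rises to a double bond, and C6-C4 drops to a single bond.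

The forecaster pictured a concerted path through a six-electron cyclic array of the ring double bond and the two breaking carbon-hydrogen bonds. It reasoned that the two hydrogens would have to be pushed toward each other over the nitrogen. It expected both carbon-hydrogen bonds to stretch almost at once. The forecaster thought that the new bond between the hydrogens would form late, and it thought that the ring would be only partly a pyrrole at the saddle point. The forecaster judged that these demands would set the height of the barrier. For the overall change, the forecaster reasoned that the gain from forming the pyrrole ring would roughly offset the cost of turning two carbon-hydrogen bonds into one bond between the hydrogens. It expected the loss of dihydrogen to be penalised on a scale without vibrational corrections, and it concluded that the reaction would be endothermic.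

Energies are given in electronic energy at ωB97M-V/def2-TZVP//B3LYP-D3(BJ)/def2-SVP in the gas phase, unless something else is named, and a barrier is counted from the reactant at its lowest located minimum.

For the saddle point of this step, the calculation arrives at a barrier in electronic energy above the reactant at its lowest located minimum at ωB97M-V/def2-TZVP//B3LYP-D3(BJ)/def2-SVP in the gas phase that comes to 46.7 kcal/mol.

The blind forecast of 52.0 kcal/mol for the barrier in electronic energy above the reactant at its lowest located minimum at ωB97M-V/def2-TZVP//B3LYP-D3(BJ)/def2-SVP in the gas phase came out 5.3 kcal/mol too high.

The same saddle point can be quoted in other kinds of energy. The first on this ladder is a barrier in electronic energy with zero-point energy above the reactant at its lowest located minimum at ωB97M-V/def2-TZVP//B3LYP-D3(BJ)/def2-SVP in the gas phase that comes to 42.2 kcal/mol. Next stands a barrier in enthalpy above the reactant at its lowest located minimum at ωB97M-V/def2-TZVP//B3LYP-D3(BJ)/def2-SVP in the gas phase that comes to 41.8 kcal/mol. Then comes a barrier in free energy (harmonic, 1 atm) above the reactant at its lowest located minimum at ωB97M-V/def2-TZVP//B3LYP-D3(BJ)/def2-SVP in the gas phase that comes to 42.6 kcal/mol. The treatment of the low modes gives a barrier in free energy (low modes after Grimme, 1 atm) above the reactant at its lowest located minimum at ωB97M-V/def2-TZVP//B3LYP-D3(BJ)/def2-SVP in the gas phase that comes to 42.6 kcal/mol.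

A standard state names the pressure or concentration at which each species is taken to stand when a free energy is quoted, and for dissolved species it is a fixed concentration. The change of standard state gives a barrier in free energy (harmonic, 1 M) above the reactant at its lowest located minimum at ωB97M-V/def2-TZVP//B3LYP-D3(BJ)/def2-SVP in the gas phase that comes to 42.6 kcal/mol. The final entry of the series is a barrier in free energy (low modes after Grimme, 1 M) above the reactant at its lowest located minimum at ωB97M-V/def2-TZVP//B3LYP-D3(BJ)/def2-SVP in the gas phase that comes to 42.6 kcal/mol.

One question remains on the starting point of the count. Here the calculation reports a barrier in electronic energy above the minimum at the reactant end of the path at ωB97M-V/def2-TZVP//B3LYP-D3(BJ)/def2-SVP in the gas phase that comes to 46.7 kcal/mol.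

The remaining question is where the step leads. The path ends with a reaction energy in electronic energy between the minima at the two ends of the path at B3LYP-D3(BJ)/def2-SVP in the gas phase that comes to 1.7 kcal/mol. The second value for those ends is a reaction energy in electronic energy between the minima at the two ends of the path at ωB97M-V/def2-TZVP//B3LYP-D3(BJ)/def2-SVP in the gas phase that comes to 3.2 kcal/mol. The step closes with a reaction energy in electronic energy between the separate, relaxed molecules of the two sides at ωB97M-V/def2-TZVP//B3LYP-D3(BJ)/def2-SVP in the gas phase that comes to 4.9 kcal/mol.

The blind forecast of 6.0 kcal/mol for the reaction energy in electronic energy between the separate, relaxed molecules of the two sides at ωB97M-V/def2-TZVP//B3LYP-D3(BJ)/def2-SVP in the gas phase came out 1.1 kcal/mol too high, which counts as a hit.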